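`[H]/[N:2]=[N:3]/C[CH:5](N)[OH:8]`

For anyone who makes molecules, the groups on C5 are what catch the eye. C5 carries an amino group, a hydroxyl group and a hydrogen, H5. The oxygen of that hydroxyl group is O8, and its hydrogen is H8. Next to C5 sits a methylene group, and that methylene is joined to N3. N3 is double bonded to N2, and N2 carries one hydrogen of its own. So one methylene group separates the carbon with the two heteroatoms from the nitrogen-nitrogen double bond. Written out, the step is `[H]/[N:2]=[N:3]/C[CH:5](N)[OH:8]>>N[C:5](C[NH:3][NH2:2])=[O:8]`.

Reading across the arrow, two bonds form, N3-H5 and N2-H8, and two break, C5-H5 and O8-H8. H5 moves from C5 to N3, and H8 moves from O8 to N2. C5-O8 rises to a double bond and N3-N2 drops to a single bond. So C5 ends up as the carbon of an amide group, with the amino group still on it. At the transition state the reacting atoms form a ring of six atoms, running C5, H5, N3, N2, H8, O8 and back to C5.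

From these structures one would expect a single saddle with no intermediate. The forecaster reasoned that transfers through a six-atom ring should run in one stage. It reasoned that the hydrogen leaving C5 would move toward N3 as a hydride. The forecaster thought the C5-H5 bond should stretch before the N3-H5 bond becomes short, so C5-H5 should change earlier than N3-H5. The forecaster argued that hydride transfers to nitrogen should sit near the midpoint of the hydrogen's travel, so the transition state should be central. The forecaster reasoned that the amino and hydroxyl groups on C5 should push electron density into the breaking bond and lower the barrier.

Now for the calculation. For the numbers, unless something else is named, an energy here is an electronic energy at B3LYP-D3(BJ)/def2-SVP in the gas phase, and a barrier is counted from the minimum at the reactant end of the path. Bond orders are Wiberg bond orders in the IAO basis. H8 and H5 are the two atoms that travel, so the four bonds to them are what I watch along the path. On the climb, 24% into the stretch of the path in which the bonds change, the electronic energy at B3LYP-D3(BJ)/def2-SVP in the gas phase stands at 27.6 kcal/mol above the minimum at the reactant end of the path; N3-H5 is 1.85 Å long (bond order 0.06), N2-H8 is 1.54 Å long (0.20), C5-H5 is 1.14 Å long (0.83), O8-H8 is 1.00 Å long (0.68).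

Where does the transition state lie? The transition state lies at 47% of the stretch of the path in which the bonds change. The blind forecast that the transition state would be central holds: judged by how far the bond changes have come, the transition state is central.

And how high does it stand? The top of the climb comes out as a barrier of 47.6 kcal/mol in electronic energy above the minimum at the reactant end of the path at B3LYP-D3(BJ)/def2-SVP in the gas phase. Beside it stands a barrier of 55.7 kcal/mol in electronic energy above the minimum at the reactant end of the path at ωB97M-V/def2-TZVP//B3LYP-D3(BJ)/def2-SVP in the gas phase. Concerning the height, the blind forecast of 22.0 kcal/mol for the barrier in electronic energy above the minimum at the reactant end of the path at B3LYP-D3(BJ)/def2-SVP in the gas phase was 25.6 kcal/mol too low.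

Do the four bonds change together or one after the other? Each travelling hydrogen has two bonds to follow. For H5, C5-H5 reaches half of its change at 49% of the stretch of the path in which the bonds change, and N3-H5 reaches half of its change at 53% of that stretch. For H8, O8-H8 reaches half of its change at 42% of that stretch, and N2-H8 reaches half of its change at 42% of that stretch. As for the sequence at H5, the blind forecast that C5-H5 would change before N3-H5 along the path stays open: the calculation does not settle it. Counting the stages of the path, the forecast that the path would run in one stage holds: the path has a single stage.

Past the top, I look at the same four bonds once more. 75% into the stretch of the path in which the bonds change, the electronic energy at B3LYP-D3(BJ)/def2-SVP in the gas phase stands at 13.2 kcal/mol above the minimum at the reactant end of the path; N3-H5 is 1.14 Å long (bond order 0.84), N2-H8 is 1.03 Å long (0.79), C5-H5 is 1.81 Å long (0.06), O8-H8 is 1.57 Å long (0.12). The point at 75% of that stretch is not the path's end: its energy stands 42.0 kcal/mol above the minimum at the product end of the path. The whole step comes to a -28.8 kcal/mol reaction energy in electronic energy between the minima at the two ends of the path at B3LYP-D3(BJ)/def2-SVP in the gas phase.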